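`C[C:4]#[N+:5][N-:2]/[CH:6]=[N:8]/c1ccccc1F`

How much does it cost to tie C4 to N8? I start from the drawing: `C[C:4]#[N+:5][N-:2]/[CH:6]=[N:8]/c1ccccc1F>>C[c:4]1[n:5][n:2][cH:6][n:8]1-c1ccccc1F`. The step drawn here, read from left to right, is a ring closure of an N-imidoyl nitrile imine to a 4H-1,2,4-triazole.

I read the left side atom by atom. C4 carries a methyl group and a triple bond to N5. N5 bears a formal positive charge. N2, next along the chain, bears a formal negative charge. N2 is joined to C6, a carbon with one hydrogen. C6 is double-bonded to N8, and N8 carries the fluorophenyl ring. On the right side, the new ring has five members. One bond forms, C4-N8, and none is drawn as breaking. Both reacting atoms carry a substituent.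

So I have questions. How far apart are C4 and N8 at the top of the climb? How far has the new bond got there? What has happened to the bonds between them? Does charge shift at either end?

Distance comes first. The optimised structure at the top has C4-N8 measuring 2.49 Å at the transition state. The path closes with C4-N8 measuring 1.38 Å at the product end of the path.

Now the bonding. Here, by bond order is meant the Wiberg bond order in the IAO basis, by charge the IAO charge, at B3LYP-D3(BJ)/def2-SVP. For the new bond, I find C4-N8 with a bond order of 0.16 at the transition state. C4-N8 has made 9% of its change in bond order. This is an early transition state.

I turn to the other ring bonds. The same structure has C4-N5 with a bond order of 2.31 at the transition state, N2-C6 with a bond order of 1.27 and C6-N8 with a bond order of 1.61.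

Charge is next, and I compare each atom along the path. I note C4 with a charge of 0.11 e at the reactant end of the path and N8 with a charge of -0.35 e. Then come C4 with a charge of 0.19 e at the transition state and N8 with a charge of -0.35 e.

Does the path pause anywhere? The path has a single stage.

Now back to the cost. For the energies, unless the sentence names something else, read every energy as electronic energy at ωB97M-V/def2-TZVP on geometries from B3LYP-D3(BJ)/def2-SVP in the gas phase and every barrier as measured from the reactant at its lowest located minimum. Closing the ring takes a 3.2 kcal/mol barrier at ωB97M-V/def2-TZVP//B3LYP-D3(BJ)/def2-SVP in the gas phase, in electronic energy, above the reactant at its lowest located minimum. The step ends with a reaction energy of -56.8 kcal/mol at ωB97M-V/def2-TZVP//B3LYP-D3(BJ)/def2-SVP in the gas phase, in electronic energy, between the reactant and the product, each at its lowest located minimum.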